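`CC(=O)[C:3]#[N+:6][O-:9].C1CC1[CH:7]=[CH2:8]`

Bonds to make, C3-C7 and O9-C8, and bonds to take down in order, C3-N6 and C7-C8, all in `CC(=O)[C:3]#[N+:6][O-:9].C1CC1[CH:7]=[CH2:8]>>CC(=O)[C:3]1=[N:6][O:9][CH2:8][C@H:7]1C1CC1`. As drawn, from left to right, this step is a 1,3-dipolar cycloaddition of a nitrile oxide to an alkene.

Nitrile oxide first. Its reacting end is a chain of three atoms: C3 triple-bonded to N6, and N6 singly bonded to O9. N6 carries the formal positive charge, O9 the formal negative one. C3 has one other substituent, an acetyl group joined through its carbonyl carbon, so C3 bears no hydrogen. The acetyl group is a bystander here: none of its bonds is on my list of changes.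

The alkene is vinylcyclopropane, and C7 and C8 share its double bond. C7 is the inner carbon, with one hydrogen and a cyclopropyl group. C8 is the methylene end, with two hydrogens. The three-membered ring hangs on C7 and is drawn the same on both sides of the arrow.

Pairing to keep straight: the carbon end of the nitrile oxide, C3, bonds to the substituted alkene carbon, C7, and the oxygen end, O9, bonds to the methylene end, C8. C3-N6 drops to a double bond and C7-C8 drops to a single bond. N6-O9 is drawn as a single bond on both sides.

New in the product: a five-membered ring of C3, N6, O9, C8 and C7. C3 keeps the acetyl group, C7 is now a stereocentre carrying its hydrogen and the cyclopropyl group, and C8 is a ring methylene bound to O9. The formal charges on N6 and O9 are gone.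

Electronic energies in the gas phase, barriers from the separated molecules; both levels on geometries from B3LYP-D3(BJ)/def2-SVP. 14.0 kcal/mol at M06-2X/def2-TZVP, 11.5 kcal/mol at ωB97M-V/def2-TZVP: this step's barrier moves by -2.5 kcal/mol between the two. The class's own record, 1,453 steps computed alike: a median move of -3.1 kcal/mol, eight of ten from -3.7 kcal/mol to -2.2 kcal/mol: this step lies inside that span. For a next step of this class computed alike: add the class's median to the barrier at M06-2X/def2-TZVP and allow for 0.9 kcal/mol: so near the sum came to the barrier at ωB97M-V/def2-TZVP in eight of ten or more of these steps. On this step itself 14.0 kcal/mol with the median added gives 10.9 kcal/mol, 0.6 kcal/mol from the 11.5 kcal/mol at ωB97M-V/def2-TZVP: within that allowance.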